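`CC(C)/[N:4]=[C:1](\C)[N-:9][N+:3]#[C:5]c1ccccc1F`

Start with the groups. C5 carries an ortho-fluorophenyl group and is joined by a triple bond to N3, which bears a formal positive charge. N4 carries an isopropyl group and is joined by a double bond to C1, which also carries a methyl group. C1 is bonded to N9, which bears a formal negative charge, and N9 is bonded to N3. The two ends of this chain are C5 and N4, each with its own substituent.

The step as drawn is `CC(C)/[N:4]=[C:1](\C)[N-:9][N+:3]#[C:5]c1ccccc1F>>CC(C)[n:4]1[c:1](C)[n:9][n:3][c:5]1-c1ccccc1F`.

As drawn, from left to right, this step is a ring closure of an N-imidoyl nitrile imine to a 4H-1,2,4-triazole.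

The one bond marked as forming is C5-N4, and none breaks. The product holds a five-membered ring with three nitrogen atoms.

How high is the saddle point on the way to that ring? Here the level is ωB97M-V/def2-TZVP//B3LYP-D3(BJ)/def2-SVP in the gas phase, energies are told in electronic energy and a barrier is measured from the reactant at its lowest located minimum, save where something else is named. The calculation places the step at a 3.8 kcal/mol barrier above the reactant at its lowest located minimum, in electronic energy at ωB97M-V/def2-TZVP//B3LYP-D3(BJ)/def2-SVP in the gas phase.

What becomes of that figure when vibrations enter? Zero-point energy is the vibrational energy that a molecule keeps even in its lowest vibrational state. On that footing the step has a 3.4 kcal/mol barrier above the reactant at its lowest located minimum, in electronic energy with zero-point energy at ωB97M-V/def2-TZVP//B3LYP-D3(BJ)/def2-SVP in the gas phase. The barrier, counted from the reactant at its lowest located minimum, moves by 0.4 kcal/mol when electronic energy with zero-point energy takes the place of electronic energy at B3LYP-D3(BJ)/def2-SVP in the gas phase: the two values count as about the same.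

And in the thermal quantities? Enthalpy brings a 2.9 kcal/mol barrier above the reactant at its lowest located minimum, in enthalpy at ωB97M-V/def2-TZVP//B3LYP-D3(BJ)/def2-SVP in the gas phase. The barrier, counted from the reactant at its lowest located minimum, moves by 0.9 kcal/mol when enthalpy takes the place of electronic energy at B3LYP-D3(BJ)/def2-SVP in the gas phase: the two values count as about the same.

Which figure belongs to free energy? The harmonic treatment yields a 4.9 kcal/mol barrier above the reactant at its lowest located minimum, in free energy (harmonic, 1 atm) at ωB97M-V/def2-TZVP//B3LYP-D3(BJ)/def2-SVP in the gas phase. The barrier, counted from the reactant at its lowest located minimum, rises by 1.1 kcal/mol when free energy (harmonic, 1 atm) takes the place of electronic energy at B3LYP-D3(BJ)/def2-SVP in the gas phase. The treatment of the low modes yields a 4.3 kcal/mol barrier above the reactant at its lowest located minimum, in free energy (low modes after Grimme, 1 atm) at ωB97M-V/def2-TZVP//B3LYP-D3(BJ)/def2-SVP in the gas phase. The barrier, counted from the reactant at its lowest located minimum, moves by 0.5 kcal/mol when free energy (low modes after Grimme, 1 atm) takes the place of electronic energy at B3LYP-D3(BJ)/def2-SVP in the gas phase: the two values count as about the same.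

Does the standard state touch these figures? The harmonic treatment now shows a 4.9 kcal/mol barrier above the reactant at its lowest located minimum, in free energy (harmonic, 1 M) at ωB97M-V/def2-TZVP//B3LYP-D3(BJ)/def2-SVP in the gas phase. The low-mode treatment shows a 4.3 kcal/mol barrier above the reactant at its lowest located minimum, in free energy (low modes after Grimme, 1 M) at ωB97M-V/def2-TZVP//B3LYP-D3(BJ)/def2-SVP in the gas phase.

What do other levels of theory give for the same structures? Keeping the structures of the saddle point and of the minima on both sides as B3LYP-D3(BJ)/def2-SVP gave them, the barrier in electronic energy above the reactant at its lowest located minimum in the gas phase is 4.6 kcal/mol at B3LYP-D3(BJ)/def2-SVP, 5.3 kcal/mol at M06-2X/6-31G(d), 4.0 kcal/mol at ωB97X-D/6-311+G(d,p), 4.6 kcal/mol at ωB97X-D/def2-SVP and 3.8 kcal/mol at ωB97M-V/def2-TZVP. Set against the level of the geometry itself, going from B3LYP-D3(BJ)/def2-SVP to M06-2X/6-31G(d)//B3LYP-D3(BJ)/def2-SVP, in electronic energy in the gas phase, moves the barrier, counted from the reactant at its lowest located minimum, by 0.7 kcal/mol: the two values count as about the same. Likewise, going from B3LYP-D3(BJ)/def2-SVP to ωB97X-D/6-311+G(d,p)//B3LYP-D3(BJ)/def2-SVP, in electronic energy in the gas phase, moves the barrier, counted from the reactant at its lowest located minimum, by 0.6 kcal/mol: the two values count as about the same. And going from B3LYP-D3(BJ)/def2-SVP to ωB97X-D/def2-SVP//B3LYP-D3(BJ)/def2-SVP, in electronic energy in the gas phase, moves the barrier, counted from the reactant at its lowest located minimum, by 0.0 kcal/mol: the two values count as about the same.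

Where does the step lead?

The step has a reaction energy of -61.9 kcal/mol between the minima at the two ends of the path, in electronic energy at ωB97M-V/def2-TZVP//B3LYP-D3(BJ)/def2-SVP in the gas phase.

The step shows a reaction energy of -52.7 kcal/mol between the minima at the two ends of the path, in electronic energy at B3LYP-D3(BJ)/def2-SVP in the gas phase.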